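`N#Cc1cccc(/[CH:1]=[CH:5]/[CH2:4][O:9][CH:6]=[CH2:8])c1`

On this substrate one new bond is needed and one old bond has to go: C8-C1 forms, and O9-C4 breaks. In the same step the double bonds change places: C6-O9 rises to a double bond, C4-C5 rises to a double bond, C8-C6 drops to a single bond, and C5-C1 drops to a single bond.

The starting material is `N#Cc1cccc(/[CH:1]=[CH:5]/[CH2:4][O:9][CH:6]=[CH2:8])c1`, and I read it from the oxygen outward. O9 is an ether oxygen with two carbon arms. One arm is a plain vinyl group: C6 is bonded to O9 and carries one hydrogen, and C8 is the methylene end. The other arm begins at C4, a methylene carbon bonded to O9. C4 is joined to C5, and C5 is double-bonded to C1, with the alkene drawn trans, so the aryl ring and C4 stand on opposite sides. C1 carries one hydrogen and the aryl ring. That ring is a benzene ring with one further substituent, a cyano group, meta to the carbon attached to C1. The reacting atoms are C1, C5, C4, O9, C6 and C8, a chain of six, and of these C1 alone bears a group other than hydrogen.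

The product is `N#Cc1cccc([C@H:1]([CH2:8][CH:6]=[O:9])[CH:5]=[CH2:4])c1`, and it is no longer an ether. O9 is now the oxygen of an aldehyde at C6, and C8 is a methylene carbon between that aldehyde carbon and C1. C5 and C4 make up a terminal vinyl group on C1, with C4 as the methylene end. C1 is now a saturated carbon with four different groups: hydrogen, the aryl ring, the vinyl group and the two-carbon aldehyde arm, and the structure is drawn with one definite configuration at that centre. The aryl ring stays bonded to C1, and the cyano group stays meta on the ring.

This reaction's class has a card, which rests on 54 reactions of our own computing; each is, as drawn, a Claisen-type [3,3]-sigmatropic rearrangement of an allyl vinyl or allyl aryl ether, sulfide or amine, and has a path that joins its two ends; all of them are computed here along the path that passes through a boat-shaped saddle point, start from a 6-substituted allyl vinyl ether, and vary in the (E) group on the end carbon of the allyl part. At ωB97M-V/def2-TZVP//B3LYP-D3(BJ)/def2-SVP in the gas phase, all energies are electronic; a barrier counts from the minimum at the reactant end of the path. From 35.6 kcal/mol to 38.0 kcal/mol run the middle eight tenths of the card's barriers; the median of all is 37.1 kcal/mol. As an estimate for a member left out, the median of the others has a mean absolute error of 0.7 kcal/mol; for 93% of the members it lies within two kcal/mol. Made without this reaction, the estimate is 37.1 kcal/mol. Computed for this reaction itself, the barrier is 37.4 kcal/mol. This barrier lies inside the span in which eight of ten of the card's barriers lie. The estimate is 0.3 kcal/mol too low; this miss is smaller than the card's mean error, 0.7 kcal/mol. At the saddle point, for C8-C1 eight of ten of the card's reactions have 2.40 Å to 2.48 Å, the card estimates 2.45 Å, and the calculation gives 2.45 Å; for O9-C4 eight of ten of the card's reactions have 1.98 Å to 2.08 Å, the card estimates 2.03 Å, and the calculation gives 2.04 Å. The saddle point is central, judged by how far the bond changes have come.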